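The nitrone `COc1ccc(/[CH:9]=[N+:6](/C)[O-:1])cc1` carries a hydrogen and a methoxy-substituted aryl ring on C9, and a methyl group and the oxygen O1 on N6. The alkyne `C[C:4]#[C:8]Br` has a methyl group on C4 and a bromine on C8, the two carbons joined by the triple bond. C9 can bond to C8 or to C4, with O1 taking the remaining alkyne carbon, and there the fork lies. Along the bromo-bearing carbon at carbon path, C9-C8 and O1-C4 form, as drawn in `COc1ccc(/[CH:9]=[N+:6](/C)[O-:1])cc1.C[C:4]#[C:8]Br>>COc1ccc([C@@H:9]2[N:6](C)[O:1][C:4](C)=[C:8]2Br)cc1`. Along the bromo-bearing carbon at oxygen path, C9-C4 and O1-C8 form, as drawn in `COc1ccc(/[CH:9]=[N+:6](/C)[O-:1])cc1.C[C:4]#[C:8]Br>>COc1ccc([C@@H:9]2[N:6](C)[O:1][C:8](Br)=[C:4]2C)cc1`. On both paths C9-N6 drops to a single bond and C4-C8 drops to a double bond. Each product is a five-membered ring of C9, N6, O1 and the two alkyne carbons. In `COc1ccc([C@H:9]2[C:8](Br)=[C:4](C)[O:1][N:6]2C)cc1` the bromine stands on the ring carbon bonded to C9, and in `COc1ccc([C@H:9]2[C:4](C)=[C:8](Br)[O:1][N:6]2C)cc1` on the ring carbon bonded to O1. The aryl ring stays on C9 in both products, and N6 keeps its methyl group.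

From these structures the forecaster reasoned that O1 would act as the nucleophilic end of the nitrone and C9 as the electrophilic end. It reasoned that bromine would push density onto C4 and leave C8 the more electron-poor alkyne carbon, so that O1 should bond to C8. The forecaster thought, probably mistakenly, that the methyl group on C4 would push density the same way and make C4 the better partner for C9; a methyl group usually pushes π density toward the far alkyne carbon, here C8. The forecaster argued that bromine on C8 beside the aryl-bearing C9 would be a worse arrangement than methyl in that position. The forecaster reasoned that in the other path bromine would sit beside the small oxygen and away from the aryl group. The forecaster expected that the bromo-bearing carbon at oxygen path would have the lower barrier, and that a definite gap would separate it from the other path.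

Here the level is ωB97M-V/def2-TZVP//B3LYP-D3(BJ)/def2-SVP in the gas phase, energies are told in electronic energy and a barrier is measured from the separated molecules, save where something else is named. The blind forecast that the bromo-bearing carbon at oxygen path would have the lower barrier does not hold: the barrier in electronic energy above the separated molecules at ωB97M-V/def2-TZVP//B3LYP-D3(BJ)/def2-SVP in the gas phase on the bromo-bearing carbon at oxygen path, 16.3 kcal/mol, is higher than that on the bromo-bearing carbon at carbon path, 14.4 kcal/mol. On the size of the gap, the blind forecast of 2.0 kcal/mol for the gap by which the bromo-bearing carbon at oxygen path would lie below the other, both barriers taken in electronic energy above the separated molecules at ωB97M-V/def2-TZVP//B3LYP-D3(BJ)/def2-SVP in the gas phase, came out 3.9 kcal/mol too large.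

The two transition states come next, and the question for the new bonds of each is how far they have come. By bond order is meant the Wiberg bond order in the IAO basis, by charge the IAO charge, at B3LYP-D3(BJ)/def2-SVP. The reacting atoms form a ring of five atoms at each transition state. C9-C8 has covered 31% of the way to its product bond order at the transition state of the bromo-bearing carbon at carbon path, and O1-C4 has covered 29% of the way to its product bond order. C9-C8 and O1-C4 are about equally far along at the transition state of the bromo-bearing carbon at carbon path. Turning to the other regiochemistry, C9-C4 has covered 30% of the way to its product bond order at the transition state of the bromo-bearing carbon at oxygen path, and O1-C8 has covered 32% of the way to its product bond order. At the transition state of the bromo-bearing carbon at oxygen path, O1-C8 and C9-C4 are about equally far along. As to the place of these saddle points on the paths, the transition state is early in both paths.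

On the energies, the bromo-bearing carbon at carbon path is favoured over the bromo-bearing carbon at oxygen path, of the paths computed. In figures, the barrier in electronic energy above the separated molecules at ωB97M-V/def2-TZVP//B3LYP-D3(BJ)/def2-SVP in the gas phase of the bromo-bearing carbon at carbon path lies 1.9 kcal/mol below that of the bromo-bearing carbon at oxygen path.

The charges are the next thing to set side by side. At the nitrone carbon, the charge on C9 at the transition state of the bromo-bearing carbon at oxygen path, -0.03 e, and that at the transition state of the bromo-bearing carbon at carbon path, -0.02 e, are about the same. At the nitrone oxygen, the charge on O1 at the transition state of the bromo-bearing carbon at oxygen path, -0.41 e, is more positive than that at the transition state of the bromo-bearing carbon at carbon path, -0.44 e. The alkyne carbons, for their part, hold a charge of -0.26 e on C8 at the transition state of the bromo-bearing carbon at carbon path and a charge of 0.03 e on C4. Their counterparts hold a charge of -0.10 e on C4 at the transition state of the bromo-bearing carbon at oxygen path and a charge of -0.14 e on C8.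

On the product side, the reaction energy in electronic energy between the separate, relaxed molecules of the two sides at ωB97M-V/def2-TZVP//B3LYP-D3(BJ)/def2-SVP in the gas phase on the bromo-bearing carbon at carbon path, -52.0 kcal/mol, is lower than that on the bromo-bearing carbon at oxygen path, -49.3 kcal/mol. With the energies of the geometry optimisations themselves, the barrier in electronic energy above the separated molecules at B3LYP-D3(BJ)/def2-SVP in the gas phase on the bromo-bearing carbon at oxygen path, 12.1 kcal/mol, is higher than that on the bromo-bearing carbon at carbon path, 9.9 kcal/mol.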